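Notes on one step, so that I can redo it later from the structures alone: `CN(C)[C:6]#[N:2].C[CH2:4][CH2:9][OH:3]>>[O:3]=[CH2:9].CN(C)/[C:6](=[N:2]/[H])[CH2:4]C`.

On seeing these structures, the forecaster thought of one cyclic group transfer. H3 should hop from O3 to N2 while C4 moves from C9 to C6.

What the drawing gives me directly: C9 carries O3 and is bonded to C4, O3 carries H3, and C6 carries the dimethylamino group and is triple-bonded to N2. The loop has six atoms: O3, C9, C4, C6, N2 and H3. Two bonds form, C4-C6 and H3-N2, and two break, C9-C4 and O3-H3. C9-O3 rises to a double bond, and C6-N2 drops from a triple to a double bond.

The forecaster reasoned that the cost would come from the migrating group, a carbon in place of a hydrogen. It expected that the old carbon-carbon bond would need a substantial stretch for the new one to develop. The directional orbitals on C4 should overlap poorly in the cycle, compared with a spherical hydrogen. The forecaster judged the hydrogen shift to be the easy component. The forecaster pictured H3 close to midway between O3 and N2. The two sides should be roughly balanced in energy, and the forecaster concluded that the transition state would sit near the middle of the path. The forecaster reasoned that the barrier would reflect how difficult alkyl migration would be, even with a favourable ring size.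

Now the calculation. Partner A is `C[CH2:4][CH2:9][OH:3]`, which bears O3, C4, H3 and C9, and partner B is `CN(C)[C:6]#[N:2]`, which bears N2 and C6. The path has a single stage.

Start with the bonds that form. The saddle point has C4-C6 at 2.20 Å at the transition state, on the way to C4-C6 at 1.52 Å at the product end of the path. The blind forecast of 2.15 Å for C4-C6 at the transition state was 0.05 Å too short, which counts as a hit.

Next, the N-H bond. The optimised structure has H3-N2 at 1.16 Å, on the way to H3-N2 at 1.02 Å at the product end of the path. The blind forecast of 1.35 Å for H3-N2 at the transition state was 0.19 Å too long.

On the breaking side, the path starts from C9-C4 at 1.53 Å at the reactant end of the path and O3-H3 at 0.97 Å. The saddle point then has C9-C4 at 2.09 Å at the transition state and O3-H3 at 1.32 Å.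

How far has each bond come? Here bond orders are Wiberg bond orders in the IAO basis and charges are IAO charges, at B3LYP-D3(BJ)/def2-SVP. C4-C6 stands at 35% of its change in bond order at the transition state, and H3-N2 stands at 61% of its change in bond order. C9-C4 stands at 52% of its change in bond order, and O3-H3 stands at 63% of its change in bond order. The two order changes appear as a C9-O3 bond order of 1.45 and a C6-N2 bond order of 2.24. The four forming and breaking bonds have made 53% of their change in bond order on average, with a synchronicity of 0.88 at the transition state. The blind forecast that the transition state would be central holds: this is a central transition state.

A look at the atoms: the path opens with a charge of -0.24 e on C4 at the reactant end of the path, and the saddle point has a charge of -0.36 e on C4 at the transition state. For the nitrogen end, the path opens with a charge of -0.32 e on N2 at the reactant end of the path, and the saddle point has a charge of -0.37 e on N2 at the transition state. The partners themselves carry a net charge of -0.01 e on partner A at the transition state and a net charge of 0.01 e on partner B at the transition state.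

Now the energy. Unless something else is named, an energy here is an electronic energy at ωB97M-V/def2-TZVP on geometries from B3LYP-D3(BJ)/def2-SVP in the gas phase, and a barrier is counted from the separated molecules. Across the whole step, the calculation has a reaction energy in electronic energy between the separate, relaxed molecules of the two sides at ωB97M-V/def2-TZVP//B3LYP-D3(BJ)/def2-SVP in the gas phase that comes to -0.4 kcal/mol.

Splitting the climb by partner: the 98.1 kcal/mol of electronic energy to distort partner A, the 18.4 kcal/mol of electronic energy to distort partner B and the electronic interaction energy of -50.0 kcal/mol between them add up to the barrier of 66.5 kcal/mol in electronic energy above the separated molecules at B3LYP-D3(BJ)/def2-SVP in the gas phase. The electronic distortion energy of partner A at B3LYP-D3(BJ)/def2-SVP in the gas phase, 98.1 kcal/mol, is larger than that of partner B, 18.4 kcal/mol.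

Finally, the number I most want to remember for this step. The step faces a barrier in electronic energy above the separated molecules at ωB97M-V/def2-TZVP//B3LYP-D3(BJ)/def2-SVP in the gas phase that comes to 77.6 kcal/mol. The blind forecast of 55.0 kcal/mol for the barrier in electronic energy above the separated molecules at ωB97M-V/def2-TZVP//B3LYP-D3(BJ)/def2-SVP in the gas phase was 22.6 kcal/mol too low.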